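`C[C@@H:3]([CH3:1])[Se@@:9](c1ccc([N+](=O)[O-])cc1)=[O:4]`

H1-O4, H1-C1 and C3-Se9 are the bonds to be made and broken in `C[C@@H:3]([CH3:1])[Se@@:9](c1ccc([N+](=O)[O-])cc1)=[O:4]>>C[CH:3]=[CH2:1].O=[N+]([O-])c1ccc([Se:9][OH:4])cc1`. The step drawn here, read from left to right, is a selenoxide syn elimination. The left side is one molecule, `CC(C)[Se@](=O)c1ccc([N+](=O)[O-])cc1`, an isopropyl para-nitrophenyl selenoxide. Its selenium atom, Se9, is stereogenic as drawn and is bound to O4, to the aryl ring and to C3, the methine carbon of the isopropyl group. C3 carries a methyl group beside C1, the second methyl carbon, and H1 is one of the three hydrogens on C1. Read along the connections, O4, Se9, C3, C1 and H1 form one open chain, with O4 and H1 at its two ends. The right side is two molecules. One is propene, `C=CC`, labelled `C[CH:3]=[CH2:1]`; the other is the para-nitrophenyl selenenic acid `O=[N+]([O-])c1ccc([Se]O)cc1`, labelled `O=[N+]([O-])c1ccc([Se:9][OH:4])cc1`. H1-O4 is the new bond, and it joins the two ends of that chain. H1-C1 breaks, leaving C1 as a methylene end. C3-Se9 breaks as well, which separates the carbon fragment from selenium. C1-C3 rises to a double bond, and the methyl group of propene is the one on C3. The selenium-oxygen bond, drawn double on the left, is drawn single on the right, where O4 is a hydroxyl oxygen on Se9. Throughout this class one molecule becomes two; the geometries, the harmonic frequencies and the energies all come from one level, B3LYP-D3(BJ)/def2-SVP in the gas phase; the two reaction energies told here are taken between the separate, relaxed molecules of the two sides, as the product side's energy less the reactant side's. The electronic reaction energy of this step, 3.0 kcal/mol, becomes 0.9 kcal/mol with zero-point energy: the correction amounts to -2.1 kcal/mol. Zero-point energy is what vibrations hold even at absolute zero; one molecule ends as two, so some vibrations have turned into free motion, and the product side holds less zero-point energy. Leaving the class aside and counting all 8,144 computed steps in which one molecule becomes two, none larger than 24 non-hydrogen atoms, the correction has a median of -3.8 kcal/mol, and four in five lie between -5.0 kcal/mol and -2.4 kcal/mol; a step of an unknown class can go by this: take 3.8 kcal/mol off its electronic reaction energy, give or take 1.4 kcal/mol. In this one class 106 steps are counted: median correction -2.3 kcal/mol, four fifths of them between -2.7 kcal/mol and -1.9 kcal/mol; this step's own correction lies inside that range. The class's rule gives a further step's reaction energy with zero-point energy as its electronic reaction energy less 2.3 kcal/mol, give or take 0.4 kcal/mol (how far that range reaches from its median); what the margin covers is the correction's spread, not the error of a reaction energy. For this step the coarser estimate is -0.8 kcal/mol, the computed value 0.9 kcal/mol: 1.7 kcal/mol away, outside the coarser rule's margin of 1.4 kcal/mol. The class's rule, worked likewise: 3.0 kcal/mol less 2.3 kcal/mol gives 0.7 kcal/mol, 0.2 kcal/mol from the computed 0.9 kcal/mol, inside the class's margin of 0.4 kcal/mol; of the two the class's rule lands nearer.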